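`CC(C)(C)[CH:2]=[N+:7]=[N-:3].C1COC([C:9]#[CH:4])O1`

Start with what sits on the reacting atoms. The diazo carbon C2 carries a tert-butyl group and one hydrogen, and N3 is the bare end of the diazo group. On the alkyne, C9 carries the five-membered acetal ring and C4 carries only a hydrogen. The step as drawn is `CC(C)(C)[CH:2]=[N+:7]=[N-:3].C1COC([C:9]#[CH:4])O1>>CC(C)(C)[C@H:2]1[N:7]=[N:3][CH:4]=[C:9]1C1OCCO1`. As drawn, from left to right, this step is a 1,3-dipolar cycloaddition of a diazo compound to an alkyne. C2-C9 and N3-C4 form, so C2 and C9 become neighbours in the five-membered ring of the product. C2-N7 drops to a single bond, and C4-C9 drops from a triple to a double bond.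

From the structures, the forecaster reasoned that the tert-butyl group should make the diazo compound a good nucleophilic partner. The forecaster reasoned that the acetal should help the alkyne accept electron density. The two substituted ends meeting at C2-C9 should push the barrier up, and that electronic match should pull the other way. An alkyne should also be a little less reactive than an alkene, because its triple bond would have to bend more. The forecaster reasoned that trading two pi bonds for two new single bonds and a ring should make the step strongly downhill. The forecaster argued that the product would miss the full stabilisation of a tautomerised pyrazole, and it expected the ring with its tetrahedral C2 to pay some energy as well.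

Now for the energies: the level is ωB97M-V/def2-TZVP//B3LYP-D3(BJ)/def2-SVP in the gas phase, the energies are given in electronic energy and a barrier is counted from the complex of the two partners, unless something else is named. The calculation gives a 16.8 kcal/mol barrier above the complex of the two partners, in electronic energy at ωB97M-V/def2-TZVP//B3LYP-D3(BJ)/def2-SVP in the gas phase. The blind forecast of 18.0 kcal/mol for the barrier in electronic energy above the complex of the two partners at ωB97M-V/def2-TZVP//B3LYP-D3(BJ)/def2-SVP in the gas phase proved 1.2 kcal/mol too high, which counts as a hit.

Other kinds of energy describe the same saddle point. Adding the vibrational ground state brings a 17.3 kcal/mol barrier above the complex of the two partners, in electronic energy with zero-point energy at ωB97M-V/def2-TZVP//B3LYP-D3(BJ)/def2-SVP in the gas phase. The barrier, counted from the complex of the two partners, moves by 0.5 kcal/mol when electronic energy with zero-point energy takes the place of electronic energy at B3LYP-D3(BJ)/def2-SVP in the gas phase: the two values count as about the same. The next kind brings a 16.2 kcal/mol barrier above the complex of the two partners, in enthalpy at ωB97M-V/def2-TZVP//B3LYP-D3(BJ)/def2-SVP in the gas phase. The barrier, counted from the complex of the two partners, moves by 0.6 kcal/mol when enthalpy takes the place of electronic energy at B3LYP-D3(BJ)/def2-SVP in the gas phase: the two values count as about the same.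

The free energy of activation is the gap in free energy between the starting complex and the saddle point, the quantity that goes into a rate. The harmonic treatment arrives at a 20.2 kcal/mol barrier above the complex of the two partners, in free energy (harmonic, 1 atm) at ωB97M-V/def2-TZVP//B3LYP-D3(BJ)/def2-SVP in the gas phase. The barrier, counted from the complex of the two partners, rises by 3.4 kcal/mol when free energy (harmonic, 1 atm) takes the place of electronic energy at B3LYP-D3(BJ)/def2-SVP in the gas phase. Treating the low modes separately gives an 18.9 kcal/mol barrier above the complex of the two partners, in free energy (low modes after Grimme, 1 atm) at ωB97M-V/def2-TZVP//B3LYP-D3(BJ)/def2-SVP in the gas phase. The barrier, counted from the complex of the two partners, rises by 2.1 kcal/mol when free energy (low modes after Grimme, 1 atm) takes the place of electronic energy at B3LYP-D3(BJ)/def2-SVP in the gas phase. The standard state is the last choice, and here the calculation places a 20.2 kcal/mol barrier above the complex of the two partners, in free energy (harmonic, 1 M) at ωB97M-V/def2-TZVP//B3LYP-D3(BJ)/def2-SVP in the gas phase beside an 18.9 kcal/mol barrier above the complex of the two partners, in free energy (low modes after Grimme, 1 M) at ωB97M-V/def2-TZVP//B3LYP-D3(BJ)/def2-SVP in the gas phase.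

Now keep the geometries and swap the method: one set of structures, the saddle point and the minima on both sides as optimised at B3LYP-D3(BJ)/def2-SVP, gives a barrier in electronic energy above the complex of the two partners in the gas phase of 14.8 kcal/mol at B3LYP-D3(BJ)/def2-SVP, 16.4 kcal/mol at M06-2X/6-311+G(d,p), 15.5 kcal/mol at M06-2X/6-31G(d), 18.3 kcal/mol at ωB97X-D/def2-TZVP and 16.8 kcal/mol at ωB97M-V/def2-TZVP. Each replacement can be read against the geometry's own level. Take one: in electronic energy in the gas phase, the change from B3LYP-D3(BJ)/def2-SVP to M06-2X/6-31G(d)//B3LYP-D3(BJ)/def2-SVP moves the barrier, counted from the complex of the two partners, by 0.7 kcal/mol: the two values count as about the same. Here is another: in electronic energy in the gas phase, the change from B3LYP-D3(BJ)/def2-SVP to M06-2X/6-311+G(d,p)//B3LYP-D3(BJ)/def2-SVP raises the barrier, counted from the complex of the two partners, by 1.6 kcal/mol. The third case reads like this: in electronic energy in the gas phase, the change from B3LYP-D3(BJ)/def2-SVP to ωB97X-D/def2-TZVP//B3LYP-D3(BJ)/def2-SVP raises the barrier, counted from the complex of the two partners, by 3.5 kcal/mol.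

That leaves the product. The geometry's own method reaches a -53.4 kcal/mol reaction energy between the minima at the two ends of the path, in electronic energy at B3LYP-D3(BJ)/def2-SVP in the gas phase. The path closes with a -56.5 kcal/mol reaction energy between the minima at the two ends of the path, in electronic energy at ωB97M-V/def2-TZVP//B3LYP-D3(BJ)/def2-SVP in the gas phase. The blind forecast of -42.0 kcal/mol for the reaction energy in electronic energy between the minima at the two ends of the path at ωB97M-V/def2-TZVP//B3LYP-D3(BJ)/def2-SVP in the gas phase proved 14.5 kcal/mol too high.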